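`N#CC[N:4]=[N+:7]=[N-:5].NC(=O)[CH:3]=[CH2:1]`

You have two bonds to make in this step, N4-C1 and N5-C3, and both are marked by their labels in the reaction as drawn: `N#CC[N:4]=[N+:7]=[N-:5].NC(=O)[CH:3]=[CH2:1]>>N#CC[N:4]1[N:7]=[N:5][C@H:3](C(N)=O)[CH2:1]1`. As drawn, from left to right, this step is a 1,3-dipolar cycloaddition of an azide to an alkene.

What stands on the left? Two separate molecules. The azide is a chain of three nitrogens, N4, N7 and N5, drawn with a formal plus charge on N7 and a formal minus charge on N5. Its end atom N4 carries a methylene carbon, and that carbon carries the cyano group. The alkene has its double bond between C1 and C3: C1 is a methylene end, and C3 bears a hydrogen and the primary amide group.

And on the right? One molecule, with a five-membered ring made up of N4, N7, N5, C3 and C1. Which end of the azide meets which carbon? N4, the nitrogen with the cyanomethyl group, is joined to the methylene end C1, and N5 is joined to C3, the carbon with the amide group. What is given up in return? N4-N7 drops to a single bond, and C1-C3 drops to a single bond. The formal charges of the azide are absent from the product as drawn. C3 is drawn there as a stereocentre, with one configuration given.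

A reaction energy here is the product side's energy less the reactant side's, taken between the separate, relaxed molecules of the two sides; everything here is at B3LYP-D3(BJ)/def2-SVP in the gas phase, the geometries and harmonic frequencies too; in this class two molecules become one. For this step the calculation gives a reaction energy of -33.6 kcal/mol in electronic energy and of -29.1 kcal/mol with zero-point energy: its correction is +4.5 kcal/mol. Zero-point energy is what vibrations hold even at absolute zero; two molecules end as one, so free motion has turned into further vibrations, and the product side holds more zero-point energy. Over 22,029 computed steps of every class in which two molecules become one (up to 28 non-hydrogen atoms), around a median of +4.5 kcal/mol, four in five of the corrections lie from +3.4 kcal/mol to +5.6 kcal/mol; for a similar step of a class not counted here: add 4.5 kcal/mol to its electronic reaction energy; margin 1.1 kcal/mol. That count is mostly of cycloadditions, though, and a whole class of any kind can lie outside its margin. The 636 steps counted for this class have their median correction at +4.0 kcal/mol, and four in five of the corrections lie between +3.6 kcal/mol and +4.5 kcal/mol; this step lies at the upper end of that range. On a further step of the class the estimate of the reaction energy with zero-point energy is its electronic reaction energy plus 4.0 kcal/mol, give or take 0.5 kcal/mol (how far that range reaches from its median); neither margin says how accurate a reaction energy is at this level: each measures the spread of the correction. For this step the coarser estimate, -29.1 kcal/mol, meets the computed value to the tenth. The class's rule, worked likewise: -33.6 kcal/mol plus 4.0 kcal/mol gives -29.6 kcal/mol, 0.5 kcal/mol from the computed -29.1 kcal/mol, inside the class's margin of 0.5 kcal/mol; the nearer estimate is the coarser one.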